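Question: in `CC(=O)O[C:6]1=[CH:7][CH2:3][S:4](=O)(=O)[C@H:8]1C>>CC(=O)O/[C:6]([CH:7]=[CH2:3])=[CH:8]/C.O=[S:4]=O`, which bonds change, and how high is the barrier of this step?

Answer: the reactant `CC(=O)O[C:6]1=[CH:7][CH2:3][S:4](=O)(=O)[C@H:8]1C` is a five-membered ring of C6, C7, C3, S4 and C8. S4 is a sulfone sulfur with two oxygens, and its two ring neighbours are C3 and C8. C3 is a methylene group. C8 carries a methyl group and one hydrogen and is a stereocentre as drawn. C6, next to C8, carries the acetoxy group through its oxygen. C6 is double-bonded to C7, which carries one hydrogen and stands next to C3. The ring double bond thus lies opposite S4.

The other side of the reaction holds two species. Sulfur dioxide `O=[S:4]=O` holds S4 and its two oxygens and has no carbon. The diene `[CH2:3]=[CH:7]/[C:6](=[CH:8]\C)OC(C)=O` holds the four ring carbons as an open chain running C3, C7, C6, C8, with the methyl group on C8 and the acetoxy group on C6.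

Setting the two sides against each other, S4 ends with neither of its carbon neighbours. C3-S4 breaks and C8-S4 breaks in the same step, and the ring is open. No bond forms between atoms that were apart. The three carbon-carbon bonds of the chain stay, but their orders change: C3-C7 rises to a double bond, C6-C8 rises to a double bond, and C7-C6 drops to a single bond. The chain thus starts with one double bond in its middle and ends with one double bond at each end. No hydrogen moves: C3 ends as a methylene end, and C7 and C8 keep one hydrogen each. C8 is no stereocentre in the diene, where it is a double-bonded carbon. No bond within the acetoxy group or the methyl group changes. What remains to settle is the height of the barrier for this change.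

Energies are electronic, at B3LYP-D3(BJ)/def2-SVP; the barrier is counted from the minimum at the reactant end of the path; each number in a solvent rests on single points at the gas-phase geometries and is set against the gas phase; 0.5 kcal/mol or less counts as about the same. In the calculation the step has a barrier of 22.2 kcal/mol in the gas phase. In acetonitrile the conductor-like model raises the barrier by 0.8 kcal/mol and SMD raises it by 0.9 kcal/mol. In toluene the conductor-like model raises the barrier by 0.5 kcal/mol and SMD raises it by 0.5 kcal/mol: both count as about the same as in the gas phase. Acetonitrile and toluene leave the barrier about where the other does, 0.3 kcal/mol apart, both in the conductor-like model. By charge is meant the IAO charge. The labelled atoms are C3, S4, C6, C7 and C8, the atoms of the ring as drawn, and at them C3-S4 and C8-S4 break, C3-C7 and C6-C8 rise to double bonds, and C7-C6 drops to a single bond. Signs aside, the labelled atoms bear 0.65 e less charge at the transition state than at the reactant end of the path. Take 100 steps computed alike whose labelled atoms bear over 0.10 e less charge, signs aside, at the transition state: acetonitrile in the conductor-like model lowers the barrier in 31 of them, leaves it about the same in 37 and raises it in 32; this step is among the 32 with the higher barrier; in SMD acetonitrile raises this step's barrier. This step's gas-phase barrier is better taken from ωB97M-V/def2-TZVP, which on the same geometries gives 37.3 kcal/mol.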